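On seeing `[H]/N=[C:9](/[NH:8]CC=C)[CH3:2]` and the two products `C=CC[N:8]=[C:9]=N` and `[CH4:2]`, the forecaster thought of a four-centre elimination. It pictured the methyl carbon leaving the amidine carbon while taking up the hydrogen of the neighbouring nitrogen.

What do the drawn structures require? C2-C9 breaks, N8-H8 breaks, and C2-H8 forms. The reacting atoms C2, H8, N8 and C9 make up a ring of four atoms at the saddle point. The allyl group on N8 appears unchanged on both sides of the equation.

How high would the climb be? The forecaster reasoned that the hydrogen should have to cross the edge of a tight ring with poorly matched orbitals. It thought the methyl carbon would be neither a good leaving group nor a good acceptor for hydrogen. The forecaster judged the allyl group a spectator, and it expected no help from any substituent on the methyl carbon. A very high barrier was therefore expected, of the kind the forecaster thought usual for methane loss from an unactivated position.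

Where on the path would the saddle point lie? The forecaster reasoned that strong bonds would be traded for weaker ones, so that the transition state should be pushed toward the product side. It expected the carbon-carbon bond to be largely gone there, and it expected the new bond from carbon to hydrogen to be still stretched.

Now the energy, with its convention stated once: what follows is electronic energy at B3LYP-D3(BJ)/def2-SVP in the gas phase wherever nothing else is named, with each barrier counted from the minimum at the reactant end of the path. For this methane loss the calculation finds a 92.3 kcal/mol barrier in electronic energy above the minimum at the reactant end of the path at B3LYP-D3(BJ)/def2-SVP in the gas phase. Against that number, the blind forecast of 78.0 kcal/mol for the barrier in electronic energy above the minimum at the reactant end of the path at B3LYP-D3(BJ)/def2-SVP in the gas phase came out 14.3 kcal/mol too low.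

Next comes the geometry of the four-membered array. The departing methyl group starts with C2-C9 measuring 1.52 Å at the reactant end of the path, and the optimised saddle point has C2-C9 measuring 2.06 Å at the transition state. On this separation, the forecast of 2.05 Å for C2-C9 came out 0.01 Å too short, which counts as a hit.

The hydrogen is the next thing to locate. It begins on nitrogen, with N8-H8 measuring 1.01 Å at the reactant end of the path, and the saddle point shows N8-H8 measuring 1.30 Å at the transition state and C2-H8 measuring 1.41 Å. The forecast of 1.45 Å for C2-H8 came out 0.04 Å too long, which counts as a hit.

How far have the bonds come at that point? A word on terms: by bond order is meant the Wiberg bond order in the IAO basis, by charge the IAO charge. For the two breaking bonds, C2-C9 has made 62% of its change in bond order at the transition state and N8-H8 has made 56% of its change in bond order. For the forming bond, C2-H8 has made 35% of its change in bond order. The overall position is given by an average: on average the three forming and breaking bonds stand at 51% of their change in bond order. As to the place of the saddle point on the path, the blind forecast that the transition state would be late does not hold: the saddle point is central.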